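A: In `C[S:3][O:8][C@@H:7](c1ccc(C#N)cc1)[C:1]#[CH:6]>>C[S@@:3]([CH:6]=[C:1]=[CH:7]c1ccc(C#N)cc1)=[O:8]`, C7 carries a hydrogen, an aryl ring with a para cyano group, the alkyne carbon C1 and O8. O8 is bonded to S3, and S3 carries a methyl group. C6 is the alkyne end and bears one hydrogen.

B: And on the right-hand side?

A: S3 holds O8, the methyl group and C6, while C6, C1 and C7 make up the allene. C6-S3 forms and C7-O8 breaks. At the transition state the reacting atoms form a ring of five atoms.

B: So what are we looking at?

A: The step drawn here, read from left to right, is a [2,3]-sigmatropic rearrangement of a propargylic sulfenate to an allenyl sulfoxide.

B: What did the forecaster make of these structures before any calculation?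

A: The forecaster pictured one cyclic shift with no charge-separated intermediate. The forecaster reasoned that the weak sulfur-oxygen bond of the sulfenate should ease the climb.

B: And the balance of the whole step?

A: The forecaster argued that the strong sulfur-oxygen double bond of the sulfoxide should outweigh the cost of turning an alkyne into an allene. The forecaster expected the aryl ring to help through conjugation with the allene. It concluded that the step should run downhill.

B: How high is the climb in the calculation?

A: Here the level is ωB97M-V/def2-TZVP//B3LYP-D3(BJ)/def2-SVP in the gas phase, energies are told in electronic energy and a barrier is measured from the minimum at the reactant end of the path, save where something else is named. The calculation finds a barrier of 21.9 kcal/mol at ωB97M-V/def2-TZVP//B3LYP-D3(BJ)/def2-SVP in the gas phase, in electronic energy, above the minimum at the reactant end of the path. The blind forecast of 17.0 kcal/mol for the barrier in electronic energy above the minimum at the reactant end of the path at ωB97M-V/def2-TZVP//B3LYP-D3(BJ)/def2-SVP in the gas phase turned out 4.9 kcal/mol too low.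

B: Now bring in the vibrations.

A: The zero-point correction leads to a barrier of 20.5 kcal/mol at ωB97M-V/def2-TZVP//B3LYP-D3(BJ)/def2-SVP in the gas phase, in electronic energy with zero-point energy, above the minimum at the reactant end of the path.

B: What comes next?

A: The enthalpy of activation is the enthalpy of the saddle point minus that of the reactant minimum, each holding the electronic energy, the zero-point energy and the thermal terms. For this step the computed value is a barrier of 20.3 kcal/mol at ωB97M-V/def2-TZVP//B3LYP-D3(BJ)/def2-SVP in the gas phase, in enthalpy, above the minimum at the reactant end of the path.

B: And the free energy?

A: The harmonic treatment yields a barrier of 20.8 kcal/mol at ωB97M-V/def2-TZVP//B3LYP-D3(BJ)/def2-SVP in the gas phase, in free energy (harmonic, 1 atm), above the minimum at the reactant end of the path. Grimme's handling of the low modes yields a barrier of 20.7 kcal/mol at ωB97M-V/def2-TZVP//B3LYP-D3(BJ)/def2-SVP in the gas phase, in free energy (low modes after Grimme, 1 atm), above the minimum at the reactant end of the path.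

B: What about the standard state?

A: The harmonic treatment then gives a barrier of 20.8 kcal/mol at ωB97M-V/def2-TZVP//B3LYP-D3(BJ)/def2-SVP in the gas phase, in free energy (harmonic, 1 M), above the minimum at the reactant end of the path. With Grimme's low modes the step has a barrier of 20.7 kcal/mol at ωB97M-V/def2-TZVP//B3LYP-D3(BJ)/def2-SVP in the gas phase, in free energy (low modes after Grimme, 1 M), above the minimum at the reactant end of the path.

B: Where does the step lead?

A: The path ends with a reaction energy of 0.8 kcal/mol at B3LYP-D3(BJ)/def2-SVP in the gas phase, in electronic energy, between the minima at the two ends of the path. It also shows a reaction energy of -6.3 kcal/mol at ωB97M-V/def2-TZVP//B3LYP-D3(BJ)/def2-SVP in the gas phase, in electronic energy, between the minima at the two ends of the path. The blind forecast of -18.0 kcal/mol for the reaction energy in electronic energy between the minima at the two ends of the path at ωB97M-V/def2-TZVP//B3LYP-D3(BJ)/def2-SVP in the gas phase turned out 11.7 kcal/mol too low.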